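Two bonds have to be made in `Br/[CH:1]=[CH:5]/[CH:3]=[CH2:6].c1cncc(C[CH:8]=[O:4])c1>>Br[C@H:1]1[CH:5]=[CH:3][CH2:6][O:4][C@@H:8]1Cc1cccnc1`: C1-C8 and C6-O4. Which bonds have to be broken? The drawing shows no bond lost outright, and the remaining changes are changes of order. C8-O4 drops to a single bond, C1-C5 drops to a single bond and C3-C6 drops to a single bond, while C5-C3 rises to a double bond. In the product, the atoms C1, C5, C3, C6, O4 and C8 make up a six-membered ring, with the bromine on C1 and the methylene group bearing the pyridine ring on C8.

The step drawn here, read from left to right, is a hetero-Diels-Alder reaction of a diene with a heterodienophile.

Where does the energy of this step come from, then? The saddle point and the minima on both sides were optimised at B3LYP-D3(BJ)/def2-SVP in the gas phase. The transition state is exo, and at the saddle point the reacting atoms form a ring of six atoms. Every other level named below is a single point on those geometries.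

Three things remain open. How high is the barrier at the geometry's own level? How far from that number do the other levels put it? What do they give for the balance between the two sides?

A barrier means nothing until its terms are stated. Here the level is B3LYP-D3(BJ)/def2-SVP in the gas phase, energies are told in electronic energy and a barrier is measured from the separated molecules, save where something else is named. The calculation gives a 17.4 kcal/mol barrier at B3LYP-D3(BJ)/def2-SVP in the gas phase, in electronic energy, above the separated molecules. What of the balance between the two sides? It comes to a -30.7 kcal/mol reaction energy at B3LYP-D3(BJ)/def2-SVP in the gas phase, in electronic energy, between the separate, relaxed molecules of the two sides.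

A careful reader still asks what a second level says. Take M06-2X/6-31G(d) next. On those geometries it yields a 19.9 kcal/mol barrier at M06-2X/6-31G(d)//B3LYP-D3(BJ)/def2-SVP in the gas phase, in electronic energy, above the separated molecules. The two sides stand at a -36.7 kcal/mol reaction energy at M06-2X/6-31G(d)//B3LYP-D3(BJ)/def2-SVP in the gas phase, in electronic energy, between the separate, relaxed molecules of the two sides. How large is the shift against the geometry's own level? With B3LYP-D3(BJ)/def2-SVP as the reference, M06-2X/6-31G(d)//B3LYP-D3(BJ)/def2-SVP gives a barrier, counted from the separated molecules, that is 2.5 kcal/mol higher, in electronic energy in the gas phase.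

Then comes the third level, PBE0-D3(BJ)/def2-TZVP. On the same geometries it yields a 19.3 kcal/mol barrier at PBE0-D3(BJ)/def2-TZVP//B3LYP-D3(BJ)/def2-SVP in the gas phase, in electronic energy, above the separated molecules. For the two sides, the calculation arrives at a -33.2 kcal/mol reaction energy at PBE0-D3(BJ)/def2-TZVP//B3LYP-D3(BJ)/def2-SVP in the gas phase, in electronic energy, between the separate, relaxed molecules of the two sides. And the shift for this one? With B3LYP-D3(BJ)/def2-SVP as the reference, PBE0-D3(BJ)/def2-TZVP//B3LYP-D3(BJ)/def2-SVP gives a barrier, counted from the separated molecules, that is 1.9 kcal/mol higher, in electronic energy in the gas phase.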